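`CC(C)(C)O[C:1]1=[CH:7][C@H:5](C)[O:4]1>>CC(C)(C)O[C:1](/[CH:7]=[CH:5]/C)=[O:4]`

`C[Si](C)(C)C[C:1]1=[CH:7][C@H:5](C)[O:4]1>>C[Si](C)(C)C[C:1](/[CH:7]=[CH:5]/C)=[O:4]`

Read from left to right, both reactions drawn here are of one class: each is a four-electron ring opening of a 2H-oxete.

One group is all that separates the two reactants: the tert-butoxy member carries a tert-butoxy group where the (trimethylsilyl)methyl member carries a (trimethylsilyl)methyl group. Each reactant is a four-membered ring of three carbons and one oxygen, with one carbon-carbon double bond in the ring. Going round it, C1 is double-bonded to C7, C7 is joined to C5, C5 to O4, and O4 back to C1. C5 bears a methyl group and a hydrogen and is a stereocentre; C7 bears a hydrogen. In both reactions O4-C5 breaks and the ring opens; no new bond forms between separate atoms. In the same step O4-C1 rises to a double bond, C7-C5 rises to a double bond, and C1-C7 drops to a single bond. The changed group sits on C1, which is next to O4, an end of the breaking bond, and is itself an end of O4-C1 and C1-C7. The tert-butoxy group is tied to C1 through its oxygen, the (trimethylsilyl)methyl group through its methylene carbon, with silicon one atom out. The tert-butoxy member ends as an open-chain ester, the (trimethylsilyl)methyl member as an open-chain ketone, each with C1 as the carbonyl carbon and a trans double bond between C7 and C5.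

The zero of both barriers is the reactant at its lowest located minimum; electronic energy and the gas phase apply to every barrier here; a gap is called only where it is larger than 1.0 kcal/mol; the energies at both levels rest on the geometries optimised at B3LYP-D3(BJ)/def2-SVP.

At B3LYP/def2-SVP the calculation gives 17.7 kcal/mol for the tert-butoxy member and 22.7 kcal/mol for the (trimethylsilyl)methyl member: the two lie 5.0 kcal/mol apart, and the tert-butoxy member has the lower barrier.

The tert-butoxy member comes to a barrier of 17.7 kcal/mol at B3LYP-D3(BJ)/def2-SVP, the (trimethylsilyl)methyl member to one of 22.3 kcal/mol, a gap of 4.6 kcal/mol with the tert-butoxy member as the lower.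

Going from B3LYP/def2-SVP to B3LYP-D3(BJ)/def2-SVP, the barrier of the tert-butoxy member moves by 0.0 kcal/mol, that of the (trimethylsilyl)methyl member by -0.4 kcal/mol: the gap (the (trimethylsilyl)methyl member's barrier less the tert-butoxy member's) goes from +5.0 kcal/mol to +4.6 kcal/mol and so moves by 0.4 kcal/mol.

Across 367 counted pairs of 263 reactions in this class, a barrier's move has a median size of 0.5 kcal/mol, a gap's move one of 0.2 kcal/mol, and eight of ten gaps move by no more than 0.4 kcal/mol; of the 293 pairs with a called gap at B3LYP/def2-SVP the order is the same at B3LYP-D3(BJ)/def2-SVP for 289, the other way round for none and too close to call for 4; this pair is one of those counted.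

With a further pair of the class in view, the gap at B3LYP-D3(BJ)/def2-SVP is estimated as the gap at B3LYP/def2-SVP, plus or minus 0.4 kcal/mol in eight cases of ten; the barriers themselves move at least twice as far: 0.5 kcal/mol in the median against 0.2 kcal/mol; how true either level is lies outside these numbers.

For this pair the gap's move is 0.4 kcal/mol: within the 0.4 kcal/mol that covers eight cases of ten; the order of the two holds, with the tert-butoxy member the lower at B3LYP/def2-SVP as at B3LYP-D3(BJ)/def2-SVP.

How often such an estimate holds was counted on some computed cases of the class; for further cases it may hold less often.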